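At the saddle point of `N[C:7]1(N)[O:6][CH:5]1[CH3:4].[NH:1]=[CH2:3]>>N[C:7](N)([CH2:3][NH:1][CH3:4])[CH:5]=[O:6]`, the bonds change in a ring of six atoms: C7, C3, N1, C4, C5 and O6, read around the ring. The drawn structures show what has to happen there. One molecule is a three-membered ring of C7, O6 and C5. C7 carries two amino groups, and C5 carries a hydrogen and the methyl carbon C4. The partner holds one double bond, C3-N1, between a methylene end, C3, and the nitrogen N1.

Two bonds form, C7-C3 and C4-N1: the methylene carbon becomes attached to C7, and the methyl carbon becomes attached to the nitrogen. Two bonds break, C7-O6 and C4-C5: the three-membered ring opens, and the methyl group leaves C5. C5-O6 rises to a double bond, and C3-N1 drops to a single bond. The drawn product is an open chain in which C7 keeps both amino groups and now also bears an aldehyde group and the chain running through C3 and N1 to C4.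

The saddle point and the minima on both sides were optimised at B3LYP-D3(BJ)/def2-SVP, and every other level named here is a single point on those geometries. How high does this saddle point stand above the separated molecules? What does the dispersion term contribute? And how far does the number differ from one level to the next?

Unless something else is named, an energy here is an electronic energy at B3LYP-D3(BJ)/def2-SVP in the gas phase, and a barrier is counted from the separated molecules. The shifts come ahead of the barriers, and the opening one lies inside the geometry's own level. At B3LYP-D3(BJ)/def2-SVP, in electronic energy, the D3(BJ) dispersion term lowers the barrier, counted from the separated molecules, by 7.9 kcal/mol. The two remaining levels each bring another functional and another basis set. For the former of these, set against B3LYP-D3(BJ)/def2-SVP, M06-2X/def2-TZVP//B3LYP-D3(BJ)/def2-SVP raises the barrier, counted from the separated molecules, by 14.4 kcal/mol, both in electronic energy in the gas phase. For the latter, set against B3LYP-D3(BJ)/def2-SVP, ωB97M-V/def2-TZVP//B3LYP-D3(BJ)/def2-SVP raises the barrier, counted from the separated molecules, by 14.4 kcal/mol, both in electronic energy in the gas phase.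

Now the barriers themselves, level by level, for this one saddle point. The barrier in electronic energy above the separated molecules in the gas phase, always with the saddle point and the minima on both sides as optimised at B3LYP-D3(BJ)/def2-SVP, comes to 66.5 kcal/mol at B3LYP-D3(BJ)/def2-SVP, 74.4 kcal/mol at B3LYP/def2-SVP, 81.0 kcal/mol at M06-2X/def2-TZVP and 80.9 kcal/mol at ωB97M-V/def2-TZVP.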